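Begin with the bonds that form and break, and keep this drawing beside you: `CC(=O)NC[C@H]1CN(c2ccc([C:3](CF)=[O:6])cc2)C(=O)O1.[IrH+:1]<-1<-2<-3<-4<-5([N:7](CC[NH2:4]5)S(c5ccc(C)cc5)(=O)=O)<-[c-]5(C)[c]1(C)[c]4([c]2([c]35C)C)C>>CC(=O)NC[C@H]1CN(c2ccc([C@@H:3](CF)[OH:6])cc2)C(=O)O1.[Ir+:1]<-1<-2<-3<-45([NH:4]CC[N:7]5S(=O)(=O)c5ccc(cc5)C)<-[c]5([c]4(C)[c]3(C)[c-]1(C)[c]25C)C`. In the drawing C3-H1 and O6-H4 form while Ir1-H1 and N4-H4 break. OrbMol v2 (a neural network potential) provided the energies and geometries. Now read the organic partner: C3 carries O6, a fluoromethyl group and a benzene ring, and the far end of that ring bears the nitrogen of an oxazolidinone with an acetamidomethyl arm. What happens here is the reduction of a carbonyl group by an iridium hydride and the amine bound beside it. What sits on the metal? At the start Ir1 holds pentamethylcyclopentadienyl and a tosylated ethylenediamine. Look closer at that diamine: an ethane bridge joins N4 to N7, N7 holds the tosyl group, N4 holds H4 and a second hydrogen, and Ir1 holds H1 as its hydride. At the end of the drawing, C3 is a stereocentre bearing the former H1, and O6-H4 is the hydroxyl group of an alcohol.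

Is the complex charged? The charges drawn on the metal and on its ring cancel, and the complex is neutral. Do the partners drift apart? The two molecules make up one complex at the start and at the end.

Follow the hydride first. Ir1-H1 is 1.58 Å in the first minimum and 1.92 Å at the saddle point. At the saddle point C3-H1 is 1.22 Å, in the second minimum 1.09 Å. What path does it take between metal and carbon? The angle Ir1-H1-C3 is 153° at the saddle. Now turn to the proton. In the first minimum N4-H4 is 1.02 Å, at the saddle point 1.12 Å. In the second minimum O6-H4 measures 0.98 Å. How far along is the step at its summit? At the transition state the hydride lies nearer to carbon than to the metal but still bridges both, and the proton is on the move. No length is given for O6-H4 at the transition state, where the method is less certain. What becomes of the carbonyl? O6-C3 is 1.21 Å in the first minimum, 1.32 Å in the transition structure and 1.41 Å in the second minimum. Does the diamine sit still on the metal? Ir1-N4 is 2.14 Å in the first minimum, 2.10 Å in the transition state and 1.99 Å in the second minimum, and Ir1-N7 goes from 2.15 Å in the first minimum to 2.09 Å at the saddle point and to 2.02 Å in the second minimum.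

Turn now to the energies. OrbMol v2 approximates ωB97M-V/def2-TZVPD; a small network taught at this level on similar steps corrected its electronic energies. On what scale do you read them? Numbers mean gas-phase electronic energy, measured from the first minimum. The step passes over a 13.9 kcal/mol barrier. The start is one located arrangement of the partners, in one conformer, which need not be the lowest. And the end? The end lies at 0.5 kcal/mol against the start, which counts as level. Electronic energies hold no zero-point energy, and a hydrogen moves in this step. Just this one step of the cycle was computed.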